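Student: How high is the barrier of this step, and how much does the number differ from level to level?

Tutor: Two bonds have to be made in `O=C(C(F)(F)F)[C:5]#[N+:6][S-:4].C[C:8](C)=[N:3]C1CC1>>C[C:8]1(C)[C:5](C(=O)C(F)(F)F)=[N:6][S:4][N:3]1C1CC1`: C5-C8 and S4-N3. None is drawn as breaking. C8-N3 drops to a single bond, and C5-N6, drawn triple on the left, is drawn double on the right. Now look at what those atoms carry. C5 bears a carbonyl group with a trifluoromethyl group on it, N6 carries the formal positive charge and S4 the formal negative charge. C8 bears two methyl groups, and N3 bears the cyclopropyl group. The product holds a five-membered ring of two carbons, two nitrogens and one sulfur.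

As drawn, from left to right, this step is a 1,3-dipolar cycloaddition of a nitrile sulfide to an imine. This way round is one of two ways in which these two partners could add; calculation alone does not settle which way such partners take in an experiment.

Now to your question. The saddle point and the minima on both sides were optimised at B3LYP-D3(BJ)/def2-SVP, and each other level is a single point on those structures. How high does the saddle point stand, and what energy separates the two sides? What follows is electronic energy at B3LYP-D3(BJ)/def2-SVP in the gas phase, with each barrier counted from the separated molecules, wherever nothing else is named. For the saddle point, the calculation has a 9.1 kcal/mol barrier at B3LYP-D3(BJ)/def2-SVP in the gas phase, in electronic energy, above the separated molecules. The step as a whole comes to a -32.5 kcal/mol reaction energy at B3LYP-D3(BJ)/def2-SVP in the gas phase, in electronic energy, between the separate, relaxed molecules of the two sides.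

What happens when the basis set changes and the rest of the level stays? The single point there yields a 12.2 kcal/mol barrier at B3LYP-D3(BJ)/def2-TZVP//B3LYP-D3(BJ)/def2-SVP in the gas phase, in electronic energy, above the separated molecules. From B3LYP-D3(BJ)/def2-SVP to B3LYP-D3(BJ)/def2-TZVP//B3LYP-D3(BJ)/def2-SVP the barrier, counted from the separated molecules, rises by 3.1 kcal/mol; both barriers are in electronic energy in the gas phase. For the step as a whole, this single point has a -30.3 kcal/mol reaction energy at B3LYP-D3(BJ)/def2-TZVP//B3LYP-D3(BJ)/def2-SVP in the gas phase, in electronic energy, between the separate, relaxed molecules of the two sides.

One level remains, with that basis set and another functional. What does it give? Its single point yields a 16.4 kcal/mol barrier at M06-2X/def2-TZVP//B3LYP-D3(BJ)/def2-SVP in the gas phase, in electronic energy, above the separated molecules. From B3LYP-D3(BJ)/def2-SVP to M06-2X/def2-TZVP//B3LYP-D3(BJ)/def2-SVP the barrier, counted from the separated molecules, rises by 7.3 kcal/mol; both barriers are in electronic energy in the gas phase. For the step as a whole, it has a -38.6 kcal/mol reaction energy at M06-2X/def2-TZVP//B3LYP-D3(BJ)/def2-SVP in the gas phase, in electronic energy, between the separate, relaxed molecules of the two sides.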